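The forecaster reasoned that this is a coupling through a small ring of four atoms. It pictured the formyl carbon and the nitrogen coming together while their two hydrogens would be pressed into a hydrogen molecule. We have the two reactants on the board, `O=[CH:9]O` and `C=C[NH:3]O`, and the products next to them, `[H][H]` and `C=C[N:3](O)[C:9](=O)O`. Let us read the drawings ourselves. In the reactants C9 carries H9, a carbonyl oxygen and a hydroxyl group. N3 carries H3, a hydroxyl group and a vinyl group. Between the reactant picture and the product picture four bonds change. C9-H9 breaks. N3-H3 breaks. N3-C9 forms. H3-H9 forms. The four reacting atoms, C9, H9, H3 and N3, make up the ring of four at the saddle point.

Now the rest of the forecaster's argument, kept brief. The forecaster thought that the carboxyl group would make the carbon somewhat electrophilic. It reasoned that the nitrogen lone pair, shared with the vinyl group and pulled on by the hydroxyl group, would be only a mild nucleophile. The forecaster pictured the two hydrogens leaving with opposite polarity, and it thought that this would give the joining of the two hydrogens some polar help. Even so, the forecaster expected a costly step, since two strong bonds would have to be largely broken before the two new bonds could pay anything back. It also thought that a ring of this size would give poor orbital overlap. On the balance of bonds, the forecaster judged the exchange to be close to thermoneutral, so it expected a central transition state. The forecaster reasoned that the bond between the hydrogens is the one that would compensate the cost, so it expected the two hydrogens to stand close to one another at the saddle point. The nitrogen-hydrogen bond, in the forecaster's view, should be stretched beyond a normal bond but not yet broken.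

That is the expectation. Next to it we put the calculation, and we say whose numbers are whose.

The RGD1 data set reports no path followed from this saddle point at a DFT level; it assigned the saddle point to this reaction with a trained classifier. The saddle point and the energies are the set's: electronic energies at B3LYP-D3/TZVP in the gas phase, each side as the set optimised it, each molecule on its own. Ours, at B3LYP-D3(BJ)/def2-SVP on the set's geometries, are the bond orders (Wiberg, IAO basis) and the IAO charges.

We take the geometry of the ring as our entry. The saddle point shows H3-H9 at 1.05 Å and N3-C9 at 1.60 Å and C9-H9 at 1.54 Å and N3-H3 at 1.31 Å at the transition state. The bond orders belong beside those lengths. For the two bonds that form, the bond order of H3-H9 at the transition state, 0.34, is smaller than that of N3-C9, 0.74. For the two bonds that break, the bond order of C9-H9 at the transition state, 0.37, and that of N3-H3, 0.41, are about the same. Each bond also has a share of its own change between the reactant picture and the product picture. On the forming pair: H3-H9 has made 34% of its change in bond order at the transition state, and N3-C9 has made 64% of its change in bond order. On the breaking pair: C9-H9 has made 59% of its change in bond order, and N3-H3 has made 55% of its change in bond order. Over the whole ring, the four forming and breaking bonds have made 53% of their change in bond order on average.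

What about the polarity of the two hydrogens? The calculation gives a charge of -0.15 e on H9 and a charge of 0.23 e on H3. For the two heavy atoms of the ring it gives a charge of 0.53 e on C9 and a charge of -0.03 e on N3.

With the ring described, we turn to the energies. The calculation gives a 65.8 kcal/mol barrier above the separate reactants. For the balance between the two sides it gives a reaction energy that comes to 2.4 kcal/mol. For the way back, it gives a reverse barrier above the separate products that comes to 63.5 kcal/mol.

Now we go through the items one at a time. On the height of the saddle point: the blind forecast of 68.0 kcal/mol for the barrier came out 2.2 kcal/mol too high. On where the saddle point lies between the two sides: the blind forecast that the transition state would be central holds: the saddle point is central. On the distance between the two hydrogens: the blind forecast of 1.02 Å for H3-H9 at the transition state came out 0.03 Å too short, which counts as a hit. On the breaking bond at nitrogen: the forecast of 1.45 Å for N3-H3 came out 0.14 Å too long, which counts as a hit.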